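In `Fc1ccccc1[C:6]#[CH:4].C[BH:9]C>>C[B:9](C)/[CH:4]=[CH:6]/c1ccccc1F`, C4-B9 and C6-H9 have to be made and B9-H9 has to be broken: boron B9 of the borane attaches to the terminal alkyne carbon C4, and the hydrogen H9 on boron passes to the neighbouring alkyne carbon C6. Four atoms take part in this exchange, namely B9, H9, C4 and C6, and the two molecules join into one with nothing lost. In the alkyne, C4 carries one hydrogen atom and C6 is joined to a benzene ring. That ring bears a single fluorine atom on the ring carbon next to the one joined to C6, the ortho position. In the borane, boron B9 is bonded to three atoms: the carbons of two methyl groups, and H9. C4-C6 is a triple bond in the alkyne and a double bond in the product. In that product, C4 bears the dimethylboryl group beside its hydrogen atom, and C6 bears the former H9 beside the fluorinated ring. Boron and the ring stand on opposite sides of the new double bond, which is the (E) form.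

The numbers of 32 reactions of our own computing, each, as drawn, a hydroboration of an alkyne by a free monomeric borane, boron and hydrogen adding to one side over four centres, stand together on a card (a summary in numbers, counted over reactions of one class) of this reaction's class; these reactions all pair a terminal alkyne with dimethylborane, or methoxyethyne with catecholborane; of each the card counts the path that forms the new stereogenic double bond in the (E) form. Measured from the separated molecules, every barrier here is an electronic energy at ωB97M-V/def2-TZVP//B3LYP-D3(BJ)/def2-SVP in the gas phase. From 0.0 kcal/mol to 3.4 kcal/mol run the middle eight tenths of the card's barriers; the median of all is 1.6 kcal/mol. On its own members, one left out at a time, the card's estimate errs by 1.6 kcal/mol on the mean and stays within two kcal/mol for 84% of them. Estimated from the other members alone, this reaction's barrier is 1.6 kcal/mol. The barrier that the calculation finds for this reaction is 2.7 kcal/mol. Against the card's middle eight tenths this barrier lies inside the span. The estimate stands 1.1 kcal/mol too low, which is smaller than the 1.6 kcal/mol that the card errs by on the mean. At the saddle point, in eight of ten of the card's reactions C4-B9 measures between 1.74 Å and 1.82 Å; the card's estimate is 1.77 Å, the calculated length 1.81 Å; in eight of ten of the card's reactions C6-H9 measures between 1.85 Å and 1.97 Å; the card's estimate is 1.87 Å, the calculated length 1.98 Å; in eight of ten of the card's reactions B9-H9 measures between 1.23 Å and 1.25 Å; the card's estimate is 1.25 Å, the calculated length 1.23 Å.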